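`COC/[CH:9]=[CH:6]/[CH:4]=[CH2:7].O=C[C:2](Br)=[CH2:5]`

Six carbon atoms make up the ring in which the bonds change at the saddle point: C7, C4, C6 and C9 of the diene `C=C/C=C/COC`, and C2 and C5 of its partner `C=C(Br)C=O`. With labels the whole step reads `COC/[CH:9]=[CH:6]/[CH:4]=[CH2:7].O=C[C:2](Br)=[CH2:5]>>COC[C@@H:9]1[CH:6]=[CH:4][CH2:7][CH2:5][C@@:2]1(Br)C=O`.

What do the drawn structures demand? C7-C5 forms and C9-C2 forms, and these two new bonds close a cyclohexene. C7-C4 drops to a single bond, C6-C9 drops to a single bond, and C5-C2 drops to a single bond. C4-C6 rises to a double bond. C9 bears the methoxymethyl group; C2 bears the bromine atom and the aldehyde group. Both become stereocentres in `COC[C@@H]1C=CCC[C@@]1(Br)C=O`. The saddle point is exo, and the diene reaches it in its s-cis form.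

At which level were the structures found? The saddle point and the minima on both sides of it were optimised at B3LYP-D3(BJ)/def2-SVP in the gas phase. Every other level named below is a single point on those structures. As for the convention, unless something else is named, an energy here is an electronic energy at B3LYP-D3(BJ)/def2-SVP in the gas phase, and a barrier is counted from the separated molecules.

How much does the height of this one saddle point depend on the level that is named with it? Five other levels can be asked, and each is taken from the geometry's own level.

What does the level without the dispersion term do? In the calculation, going from B3LYP-D3(BJ)/def2-SVP to B3LYP/6-31G(d)//B3LYP-D3(BJ)/def2-SVP, in electronic energy in the gas phase, raises the barrier, counted from the separated molecules, by 12.0 kcal/mol.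

What happens when the dispersion term stays and only the basis set is exchanged? Here going from B3LYP-D3(BJ)/def2-SVP to B3LYP-D3(BJ)/6-31G(d)//B3LYP-D3(BJ)/def2-SVP, in electronic energy in the gas phase, moves the barrier, counted from the separated molecules, by 0.7 kcal/mol, which counts as about the same.

Next come the two levels built on the second functional, in the order of their basis sets. For one of them, going from B3LYP-D3(BJ)/def2-SVP to M06-2X/6-31G(d)//B3LYP-D3(BJ)/def2-SVP, in electronic energy in the gas phase, raises the barrier, counted from the separated molecules, by 3.2 kcal/mol. For the other, going from B3LYP-D3(BJ)/def2-SVP to M06-2X/def2-TZVP//B3LYP-D3(BJ)/def2-SVP, in electronic energy in the gas phase, raises the barrier, counted from the separated molecules, by 7.4 kcal/mol.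

And the remaining level, with the third functional? On the same geometries, going from B3LYP-D3(BJ)/def2-SVP to ωB97X-D/def2-TZVP//B3LYP-D3(BJ)/def2-SVP, in electronic energy in the gas phase, raises the barrier, counted from the separated molecules, by 8.8 kcal/mol.

How high, then, is the barrier itself at each of these levels? Keeping the structures of the saddle point and of the minima on both sides as B3LYP-D3(BJ)/def2-SVP gave them, the barrier in electronic energy above the separated molecules in the gas phase is 6.8 kcal/mol at B3LYP-D3(BJ)/def2-SVP, 18.8 kcal/mol at B3LYP/6-31G(d), 6.0 kcal/mol at B3LYP-D3(BJ)/6-31G(d), 10.0 kcal/mol at M06-2X/6-31G(d), 14.2 kcal/mol at M06-2X/def2-TZVP and 15.5 kcal/mol at ωB97X-D/def2-TZVP.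

What of the energy of the whole step, from the two separate molecules to the cyclohexene? The geometry's own level yields a -48.5 kcal/mol reaction energy in electronic energy between the separate, relaxed molecules of the two sides at B3LYP-D3(BJ)/def2-SVP in the gas phase. Dropping the dispersion term leaves a -35.8 kcal/mol reaction energy in electronic energy between the separate, relaxed molecules of the two sides at B3LYP/6-31G(d)//B3LYP-D3(BJ)/def2-SVP in the gas phase, and with the term kept the computed value is a -48.0 kcal/mol reaction energy in electronic energy between the separate, relaxed molecules of the two sides at B3LYP-D3(BJ)/6-31G(d)//B3LYP-D3(BJ)/def2-SVP in the gas phase. The two levels of the second functional come out with a -54.2 kcal/mol reaction energy in electronic energy between the separate, relaxed molecules of the two sides at M06-2X/6-31G(d)//B3LYP-D3(BJ)/def2-SVP in the gas phase and a -47.0 kcal/mol reaction energy in electronic energy between the separate, relaxed molecules of the two sides at M06-2X/def2-TZVP//B3LYP-D3(BJ)/def2-SVP in the gas phase. The remaining level has a -46.5 kcal/mol reaction energy in electronic energy between the separate, relaxed molecules of the two sides at ωB97X-D/def2-TZVP//B3LYP-D3(BJ)/def2-SVP in the gas phase.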